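`c1cc([C:2]#[N+:8][N-:7][C:4]2=[C:10]([CH3:5])CCC2)ccn1`

The structures as drawn put a pyridine ring on C2 and a five-membered carbon ring at C4: `c1cc([C:2]#[N+:8][N-:7][C:4]2=[C:10]([CH3:5])CCC2)ccn1>>c1cc(/[CH:2]=[N:8]/[N:7]=[C:4]2/CCC[C:10]2=[CH2:5])ccn1`. As drawn, from left to right, this step is a [1,6] shift of hydrogen from a methyl group, cis to the dipole on the far carbon of the vinyl group, to the nitrile carbon of an N-vinyl nitrile imine, giving an azine. This shift is one of two rival steps of this nitrile imine, and this calculation does not show it to beat the other, ring closure to a 4H-pyrazole. In the reactant, C2 carries the pyridine ring, bears no hydrogen and is triple-bonded to N8, which has a formal positive charge. N8 is singly bonded to N7, which has a formal negative charge. N7 is singly bonded to C4, a member of the five-membered ring, and C4 is double-bonded to its ring neighbour C10. C10 carries the methyl carbon C5, and H5 is one of the three hydrogens on C5. The chain C5, C10, C4, N7, N8, C2 links the carbon that gives up H5 to the carbon that receives it. H5 passes from C5 to C2: H5-C5 breaks and H5-C2 forms. C5-C10 rises to a double bond, C10-C4 drops to a single bond, and C4-N7 rises to a double bond. N8-C2, triple as drawn in the reactant, is a double bond as drawn in the product. In the product, C2 bears the former H5 and the pyridine ring, C5 is a methylene end on the ring carbon C10, and neither nitrogen has a formal charge. The zero of every barrier is the reactant at its lowest located minimum; the structures are the gas-phase ones throughout, and a solvent model is laid on them in single-point calculations; the barriers told here are electronic energies, all at B3LYP-D3(BJ)/def2-SVP. From the gas phase to a conductor-like polarizable continuum model of acetonitrile this step's barrier goes from 26.3 kcal/mol to 25.7 kcal/mol; the shift with the change of medium is -0.6 kcal/mol. Among the steps counted for the class, 99 in all, the median of the shifts is -0.7 kcal/mol, and -1.1 kcal/mol to -0.3 kcal/mol is the span of eight in ten; this step is one of the counted; it lies within that span. Turning to a further step of this class, the barrier in the conductor-like model of acetonitrile is estimated as the one in the gas phase less 0.7 kcal/mol, plus or minus 0.4 kcal/mol, the farthest that the span runs from its median; the margin speaks of the shift alone and leaves open whether the continuum model is right; with 0.4 kcal/mol of margin on 0.7 kcal/mol, eight cases of ten share the sign of the shift, while its size runs from -1.1 kcal/mol to -0.3 kcal/mol: which way is settled, how far is not. Taking this step as the case, 26.3 kcal/mol less 0.7 kcal/mol is 25.6 kcal/mol; the calculation in the conductor-like model of acetonitrile gives 25.7 kcal/mol, and that leaves 0.1 kcal/mol, inside the margin; with nothing taken off the gap would be 0.6 kcal/mol.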